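Question: how high is the barrier, and what does the transition state look like, when the cyclopropyl formate `O=COC1CC1` opens to `CC[C-]=[O+]C=O`?

The forecaster could see the two drawn structures, the list of bonds that change, and the level and medium asked for; it saw no energy, no length and no bond order. With labels the step is `O=C[O:6][CH:4]1C[CH2:2]1>>O=C[O+:6]=[C-:4]C[CH3:2]`. Anyone can read the following off the drawing. C4 is a ring carbon that carries H4 and the oxygen O6 of the formyloxy group. C2 is a methylene carbon of the same ring of three carbons. The ring bond C4-C2 breaks. The bond C4-H4 breaks as well, and the bond C2-H4 forms, so the hydrogen moves from one carbon to its neighbour. In the product C4 has only two neighbours, is drawn with a negative formal charge, and is joined to a positively charged O6 by a double bond. The reacting atoms C2, H4 and C4 form a ring of three atoms at the transition state.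

The forecaster reasoned that the step read backwards is the insertion of a carbene carbon into a carbon-hydrogen bond, and it thought that such an insertion should be easy. It therefore expected the forward direction to cost a great deal of energy. The forecaster argued that trading two ordinary single bonds for a divalent carbon and one new bond to hydrogen should outweigh what opening the small ring gives back. It expected the lone pair on O6 to support the divalent carbon, and it thought that the formyl group would take away part of that support. The barrier, in the forecaster's view, should lie only slightly above the energy of the product. From so costly a step the forecaster inferred that the transition state would look like the product. It expected the ring bond to be largely open there. It expected the hydrogen to be bridged between the two carbons, with its distance from C4 stretched but its old bond not yet gone.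

Now the geometry. The path starts with C4-H4 measuring 1.09 Å at the reactant end of the path and C4-C2 measuring 1.50 Å. The saddle point found by the calculation has 1.28 Å for C2-H4 and 1.37 Å for C4-H4 and 1.89 Å for C4-C2 at the transition state. For the two bonds to hydrogen, C2-H4 at the transition state, 1.28 Å, is shorter than C4-H4, 1.37 Å.

How far have the bonds changed at that point? A convention comes in here: charges are IAO charges and bond orders are Wiberg bond orders in the IAO basis, at B3LYP-D3(BJ)/def2-SVP. The calculation gives a C2-H4 bond order of 0.48 at the transition state, a C4-H4 bond order of 0.43 and a C4-C2 bond order of 0.50. For the bond to oxygen it gives an O6-C4 bond order of 1.02. As an overall measure, on average the three forming and breaking bonds stand at 51% of their change in bond order. The calculation also gives a synchronicity of 0.97 at the transition state, and along the path the bonds change in one stage.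

Then the energies, with their convention: unless something else is named, an energy here is an electronic energy at ωB97M-V/def2-TZVP on geometries from B3LYP-D3(BJ)/def2-SVP in the gas phase, and a barrier is counted from the minimum at the reactant end of the path. The calculation gives a barrier of 62.7 kcal/mol in electronic energy above the minimum at the reactant end of the path at ωB97M-V/def2-TZVP//B3LYP-D3(BJ)/def2-SVP in the gas phase. The product end of the path stands at a reaction energy of 45.9 kcal/mol in electronic energy between the minima at the two ends of the path at ωB97M-V/def2-TZVP//B3LYP-D3(BJ)/def2-SVP in the gas phase. At this level the transition state lies further above the product than the forecaster expected.

The verdicts follow, guess by guess. On the height of the climb: the blind forecast of 62.0 kcal/mol for the barrier in electronic energy above the minimum at the reactant end of the path at ωB97M-V/def2-TZVP//B3LYP-D3(BJ)/def2-SVP in the gas phase came out 0.7 kcal/mol too low, which counts as a hit. On the old bond to hydrogen: the blind forecast of 1.45 Å for C4-H4 at the transition state came out 0.08 Å too long, which counts as a hit. On the ring bond: the forecast of 2.25 Å for C4-C2 came out 0.36 Å too long. On the place of the saddle point along the path: the blind forecast that the transition state would be late does not hold: this is a central transition state.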